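I start with the drawing: `CC(=O)OC[C:4]1=[C:6](C(F)(F)F)[C@H:8]2CC[C@@H:1]1[C:5]2=[O:9]>>CC(=O)OC[C:4]1=[CH:1]CC[CH:8]=[C:6]1C(F)(F)F.[C-:5]#[O+:9]`. The trifluoromethyl group sits on C6. The acetoxymethyl group sits on C4. C4 and C6 share the double bond. C5 carries O9 as a carbonyl and bridges C1 and C8. C1 is joined to C4, and C8 is joined to C6. Neither group sits on C1, C5 or C8.

I read off the changes. C1-C5 and C8-C5 break. C8-C6 and C4-C1 each rise to a double bond, and C6-C4 drops to a single bond. C5 leaves with O9. The step drawn here, read from left to right, is a cheletropic loss of carbon monoxide from a cyclic ketone to a diene.

What would one expect from the structures? The forecaster reasoned that the trifluoromethyl group would slightly drain the alkene. That should raise the barrier a little against an unsubstituted parent. The acetoxymethyl group should be nearly neutral. Neither group should block the departing bridge. For the energy of the whole step, the forecaster reasoned that breaking two sigma bonds would cost much. It expected the triple bond of carbon monoxide and the conjugation of the new diene to repay that cost. The step should be clearly downhill in electronic energy.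

I fix my yardstick before any number: energies are given in electronic energy at ωB97M-V/def2-TZVP//B3LYP-D3(BJ)/def2-SVP in the gas phase, unless something else is named, and a barrier is counted from the reactant at its lowest located minimum. I start with the bare electronic energy, where the calculation finds a 37.3 kcal/mol barrier in electronic energy above the reactant at its lowest located minimum at ωB97M-V/def2-TZVP//B3LYP-D3(BJ)/def2-SVP in the gas phase. The blind forecast of 33.0 kcal/mol for the barrier in electronic energy above the reactant at its lowest located minimum at ωB97M-V/def2-TZVP//B3LYP-D3(BJ)/def2-SVP in the gas phase lies 4.3 kcal/mol under the calculated value.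

I move on one kind of energy at a time. Zero-point energy comes next, and I write down a 34.7 kcal/mol barrier in electronic energy with zero-point energy above the reactant at its lowest located minimum at ωB97M-V/def2-TZVP//B3LYP-D3(BJ)/def2-SVP in the gas phase. The enthalpy of activation is the enthalpy difference between the saddle point and the reactant minimum: electronic energy plus zero-point energy plus thermal energy and the pressure-volume term. For that quantity I note a 35.2 kcal/mol barrier in enthalpy above the reactant at its lowest located minimum at ωB97M-V/def2-TZVP//B3LYP-D3(BJ)/def2-SVP in the gas phase. Free energy with harmonic modes brings a 33.7 kcal/mol barrier in free energy (harmonic, 1 atm) above the reactant at its lowest located minimum at ωB97M-V/def2-TZVP//B3LYP-D3(BJ)/def2-SVP in the gas phase. The treatment of the low modes brings a 34.2 kcal/mol barrier in free energy (low modes after Grimme, 1 atm) above the reactant at its lowest located minimum at ωB97M-V/def2-TZVP//B3LYP-D3(BJ)/def2-SVP in the gas phase. With the other standard state I record a 33.7 kcal/mol barrier in free energy (harmonic, 1 M) above the reactant at its lowest located minimum at ωB97M-V/def2-TZVP//B3LYP-D3(BJ)/def2-SVP in the gas phase. I pair that with a 34.2 kcal/mol barrier in free energy (low modes after Grimme, 1 M) above the reactant at its lowest located minimum at ωB97M-V/def2-TZVP//B3LYP-D3(BJ)/def2-SVP in the gas phase.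

Now I keep the geometries and change the method. On the geometries optimised at B3LYP-D3(BJ)/def2-SVP, the saddle point's and those of the minima on both sides, the barrier in electronic energy above the reactant at its lowest located minimum in the gas phase comes to 34.8 kcal/mol at B3LYP-D3(BJ)/def2-SVP, 33.0 kcal/mol at B3LYP-D3(BJ)/6-31G(d), 34.4 kcal/mol at M06-2X/6-311+G(d,p), 40.1 kcal/mol at ωB97X-D/6-311+G(d,p) and 37.3 kcal/mol at ωB97M-V/def2-TZVP. I take the shifts one by one. First, in electronic energy in the gas phase, the change from B3LYP-D3(BJ)/def2-SVP to B3LYP-D3(BJ)/6-31G(d)//B3LYP-D3(BJ)/def2-SVP lowers the barrier, counted from the reactant at its lowest located minimum, by 1.7 kcal/mol. Next, in electronic energy in the gas phase, the change from B3LYP-D3(BJ)/def2-SVP to M06-2X/6-311+G(d,p)//B3LYP-D3(BJ)/def2-SVP moves the barrier, counted from the reactant at its lowest located minimum, by 0.4 kcal/mol, which counts as about the same. Then, in electronic energy in the gas phase, the change from B3LYP-D3(BJ)/def2-SVP to ωB97X-D/6-311+G(d,p)//B3LYP-D3(BJ)/def2-SVP raises the barrier, counted from the reactant at its lowest located minimum, by 5.3 kcal/mol.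

Where does the step lead? The path ends with a 3.5 kcal/mol reaction energy in electronic energy between the minima at the two ends of the path at ωB97M-V/def2-TZVP//B3LYP-D3(BJ)/def2-SVP in the gas phase. I also note a 5.2 kcal/mol reaction energy in electronic energy between the minima at the two ends of the path at B3LYP-D3(BJ)/def2-SVP in the gas phase. The separated products give an 8.0 kcal/mol reaction energy in electronic energy between the separate, relaxed molecules of the two sides at ωB97M-V/def2-TZVP//B3LYP-D3(BJ)/def2-SVP in the gas phase. The blind forecast of -17.0 kcal/mol for the reaction energy in electronic energy between the separate, relaxed molecules of the two sides at ωB97M-V/def2-TZVP//B3LYP-D3(BJ)/def2-SVP in the gas phase lies 25.0 kcal/mol under the calculated value.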